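Start with the drawing: `C[S:6][O:2][C@H:9](c1cccc(C#N)c1)[C:3]#[CH:7]>>C[S@:6]([CH:7]=[C:3]=[CH:9]c1cccc(C#N)c1)=[O:2]`. C9 carries O2, a benzene ring with a cyano group on it, one hydrogen and the alkyne carbon C3. O2 links C9 to S6, and S6 bears a methyl group. C7 is the terminal alkyne carbon, with its hydrogen, joined to C3 by the triple bond.

As drawn, from left to right, this step is a [2,3]-sigmatropic rearrangement of a propargylic sulfenate to an allenyl sulfoxide.

Reading the two sides: C7-S6 forms and C9-O2 breaks. In the product C3-C9 is drawn as a double bond and O2-S6 is drawn double too, while C7-C3, a triple bond in the reactant, is a double bond. At the saddle point the reacting atoms form a ring of five atoms. The saddle point and the minima on both sides were optimised at B3LYP-D3(BJ)/def2-SVP, and every other level in these notes is a single point on those geometries.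

Open questions for later me: how high is this barrier, where does the product lie against the reactant, and how far do the two numbers differ from one level to the next?

Energies are given in electronic energy at B3LYP-D3(BJ)/def2-SVP in the gas phase and a barrier is counted from the reactant at its lowest located minimum, unless something else is named. On that footing the calculation gives an 18.2 kcal/mol barrier in electronic energy above the reactant at its lowest located minimum at B3LYP-D3(BJ)/def2-SVP in the gas phase. The reaction comes out with a 0.8 kcal/mol reaction energy in electronic energy between the reactant and the product, each at its lowest located minimum at B3LYP-D3(BJ)/def2-SVP in the gas phase.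

Now the basis set. With the functional kept and the basis set swapped, the single points give a 16.9 kcal/mol barrier in electronic energy above the reactant at its lowest located minimum at B3LYP-D3(BJ)/6-31G(d)//B3LYP-D3(BJ)/def2-SVP in the gas phase. From B3LYP-D3(BJ)/def2-SVP to B3LYP-D3(BJ)/6-31G(d)//B3LYP-D3(BJ)/def2-SVP the barrier, counted from the reactant at its lowest located minimum, falls by 1.3 kcal/mol; both barriers are in electronic energy in the gas phase. The reaction here stands at a -2.5 kcal/mol reaction energy in electronic energy between the reactant and the product, each at its lowest located minimum at B3LYP-D3(BJ)/6-31G(d)//B3LYP-D3(BJ)/def2-SVP in the gas phase.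

The next functional is taken with two basis sets. The one shared with the optimisation comes with a 26.0 kcal/mol barrier in electronic energy above the reactant at its lowest located minimum at ωB97X-D/def2-SVP//B3LYP-D3(BJ)/def2-SVP in the gas phase. From B3LYP-D3(BJ)/def2-SVP to ωB97X-D/def2-SVP//B3LYP-D3(BJ)/def2-SVP the barrier, counted from the reactant at its lowest located minimum, rises by 7.8 kcal/mol; both barriers are in electronic energy in the gas phase. The reaction has a 3.5 kcal/mol reaction energy in electronic energy between the reactant and the product, each at its lowest located minimum at ωB97X-D/def2-SVP//B3LYP-D3(BJ)/def2-SVP in the gas phase.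

The second basis set of that pair brings a 23.3 kcal/mol barrier in electronic energy above the reactant at its lowest located minimum at ωB97X-D/6-311+G(d,p)//B3LYP-D3(BJ)/def2-SVP in the gas phase. From B3LYP-D3(BJ)/def2-SVP to ωB97X-D/6-311+G(d,p)//B3LYP-D3(BJ)/def2-SVP the barrier, counted from the reactant at its lowest located minimum, rises by 5.1 kcal/mol; both barriers are in electronic energy in the gas phase. For the reaction there is a 0.3 kcal/mol reaction energy in electronic energy between the reactant and the product, each at its lowest located minimum at ωB97X-D/6-311+G(d,p)//B3LYP-D3(BJ)/def2-SVP in the gas phase.

Two functionals remain, and they share a basis set. One of them brings a 23.0 kcal/mol barrier in electronic energy above the reactant at its lowest located minimum at M06-2X/def2-TZVP//B3LYP-D3(BJ)/def2-SVP in the gas phase. From B3LYP-D3(BJ)/def2-SVP to M06-2X/def2-TZVP//B3LYP-D3(BJ)/def2-SVP the barrier, counted from the reactant at its lowest located minimum, rises by 4.8 kcal/mol; both barriers are in electronic energy in the gas phase. Its reaction stands at a -4.5 kcal/mol reaction energy in electronic energy between the reactant and the product, each at its lowest located minimum at M06-2X/def2-TZVP//B3LYP-D3(BJ)/def2-SVP in the gas phase.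

The other comes with a 21.8 kcal/mol barrier in electronic energy above the reactant at its lowest located minimum at ωB97M-V/def2-TZVP//B3LYP-D3(BJ)/def2-SVP in the gas phase. From B3LYP-D3(BJ)/def2-SVP to ωB97M-V/def2-TZVP//B3LYP-D3(BJ)/def2-SVP the barrier, counted from the reactant at its lowest located minimum, rises by 3.6 kcal/mol; both barriers are in electronic energy in the gas phase. Last on the page is a -6.4 kcal/mol reaction energy in electronic energy between the reactant and the product, each at its lowest located minimum at ωB97M-V/def2-TZVP//B3LYP-D3(BJ)/def2-SVP in the gas phase.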